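In `C[NH:2][CH2:6][C:7](C)(O)[O:3]N` two neighbouring carbons carry the reacting groups. C6 is a methylene carbon, and its only heteroatom is the nitrogen N2 of a methylamino group. C7 carries a methyl group, a hydroxyl group and the oxygen O3, which in turn bears an amino group. In the product `C[NH:2][C:7](C)(O)[CH2:6][O:3]N` the two heteroatoms have exchanged their carbons. Four bonds are involved. C7-N2 forms and C6-O3 forms, while C7-O3 breaks and C6-N2 breaks. The atoms N2, C6, C7 and O3 make up the ring of four atoms at the transition state.

From the structures the forecaster reasoned that the two carbons are unequal partners. It thought that the hydroxyl lone pair on C7 should assist the departure of O3, and it judged the aminooxy group to be a reasonable leaving group. The forecaster pictured N2 as the best nucleophile in the molecule, so it expected N2 to swing toward C7 as O3 departs. Only afterwards would O3 reach across to C6 and displace N2 there. The forecaster concluded that C7-N2 would change before C6-N2, and that the path would run in two stages on either side of a single transition state. That transition state was expected to be central. The forecaster argued that an exchange across a saturated carbon-carbon bond should be costly, and that charge separation without a surrounding medium would add to the price. The lone pairs of the hydroxyl and amine groups were expected to offset this only in part.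

Two conventions are needed for following the path. For the bonds, charges are IAO charges and bond orders are Wiberg bond orders in the IAO basis. For the energies, unless something else is named, an energy here is an electronic energy at B3LYP-D3(BJ)/def2-SVP in the gas phase, and a barrier is counted from the minimum at the reactant end of the path.

The question of sequence starts at C7, the carbon that gives up oxygen and takes up nitrogen. There along the path C7-N2 lags behind C7-O3. Set against the two bonds at the methylene carbon, along the path C6-O3 lags behind C7-O3, and along the path C7-O3 changes before C6-N2. On the two bonds of N2, the blind forecast that C7-N2 would change before C6-N2 along the path has the numbers leaning in its favour: at the transition state they put C7-N2 ahead, though not by enough on every measure for a firm call. The forecast that the path would run in two stages does not hold: the path runs in one stage.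

Where does the top of the path lie, and how do the four ring atoms stand there? The thing to look at is how much bonding O3 keeps to either carbon while N2 is bound to both: at 57% of the stretch of the path in which the bonds change the electronic energy at B3LYP-D3(BJ)/def2-SVP in the gas phase is 86.1 kcal/mol above the minimum at the reactant end of the path, with C7-N2 at 1.81 Å (bond order 0.52), C6-O3 at 2.11 Å (0.23), C7-O3 at 2.36 Å (0.10), C6-N2 at 1.68 Å (0.66). Regarding its place among the bond changes, the blind forecast that the transition state would be central holds: judged by how far the bond changes have come, the transition state is central.

The height of this point is the cost of the exchange. The path itself has a barrier in electronic energy above the minimum at the reactant end of the path at B3LYP-D3(BJ)/def2-SVP in the gas phase that comes to 86.1 kcal/mol. A single-point energy on the same geometries yields a barrier in electronic energy above the minimum at the reactant end of the path at ωB97M-V/def2-TZVP//B3LYP-D3(BJ)/def2-SVP in the gas phase that comes to 86.7 kcal/mol. For the height, the blind forecast of 40.0 kcal/mol for the barrier in electronic energy above the minimum at the reactant end of the path at B3LYP-D3(BJ)/def2-SVP in the gas phase was 46.1 kcal/mol too low.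

What remains is the product end of the stretch, where the points of interest are the two new bonds and the distance between N2 and the methylene carbon it has left: at 99% of the stretch of the path in which the bonds change the electronic energy at B3LYP-D3(BJ)/def2-SVP in the gas phase is 22.9 kcal/mol above the minimum at the reactant end of the path, with C7-N2 at 1.51 Å (bond order 0.93), C6-O3 at 1.50 Å (0.89), C7-O3 at 2.45 Å (0.02), C6-N2 at 2.19 Å (0.06).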